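`Br[C:10]([CH:3]=[C:8]=[O:5])=[O:7].C[C:1]#[CH:2]>>C[c:1]1[c:8](=[O:5])[cH:3][c:10](Br)[o:7][cH:2]1`

`c1cc([C:10]([CH:3]=[C:8]=[O:5])=[O:7])ccn1.C[C:1]#[CH:2]>>C[c:1]1[c:8](=[O:5])[cH:3][c:10](-c2ccncc2)[o:7][cH:2]1`

The two reactions drawn here belong to one class: read from left to right, each is a [4+2] cycloaddition of an alpha-oxoketene with an alkyne to a 4H-pyran-4-one.

The bromo member and the 4-pyridyl member have the same alkyne, propyne, and the same reacting atoms. The triple bond of propyne joins C1, which bears the methyl group, to the terminal carbon C2, which bears a hydrogen. The other partner in each member is an alpha-oxoketene: O5 is doubly bonded to the ketene carbon C8, C8 is doubly bonded to C3, and C3 is singly bonded to the carbonyl carbon C10, which holds O7 by a double bond. In both members two bonds form, O7-C2 and C8-C1, and no bond breaks outright. As drawn, O7-C10 drops to a single bond, C3-C8 drops to a single bond, C10-C3 rises to a double bond, and C2-C1 drops to a double bond. The one group that is changed sits on C10: a bromine atom in the bromo member, and a pyridine ring attached through its carbon opposite the ring nitrogen in the 4-pyridyl member. C10 forms no new bond; it stands next to O7, an atom of a forming bond. Each product is a six-membered ring holding one ring oxygen, with a ketone carbonyl, a methyl group on the carbon next to it, and the changed group on a carbon next to the ring oxygen.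

A barrier means, for both members, the height above the separated molecules; the level and the medium stay the same throughout: B3LYP-D3(BJ)/def2-SVP, in the gas phase; both kinds of energy are asked on one set of geometries, optimised at B3LYP-D3(BJ)/def2-SVP, with the harmonic frequencies from there; which barrier is the lower is said only for gaps over 1.0 kcal/mol; to get the zero-point-corrected energy, the harmonic vibrations' zero-point energy is added to the electronic energy.

The barriers in electronic energy are 17.9 kcal/mol for the bromo member and 16.0 kcal/mol for the 4-pyridyl member: the 4-pyridyl member has the lower one, by 1.9 kcal/mol.

The bromo member's barrier stands at 19.3 kcal/mol and the 4-pyridyl member's at 17.3 kcal/mol in the zero-point-corrected energy: the two lie 2.0 kcal/mol apart, and the 4-pyridyl member has the lower barrier.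

The change from electronic energy to the zero-point-corrected energy moves the bromo member's barrier by +1.4 kcal/mol and the 4-pyridyl member's by +1.3 kcal/mol; the gap between the two, counted as the 4-pyridyl member's barrier less the bromo member's, changes from -1.9 kcal/mol to -2.0 kcal/mol, by 0.1 kcal/mol.

With 299 pairs of 216 reactions of this class counted, a gap moves by 0.1 kcal/mol in the median where a barrier moves by 1.0 kcal/mol (sizes alone), and by 0.2 kcal/mol or less in eight pairs of ten; of the 196 pairs whose gap is called in electronic energy, the order is kept in the zero-point-corrected energy by 194, turned round by none and too close to call for 2; this pair is one of those counted.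

For a further pair of this class, what the gap is in electronic energy serves as the estimate in the zero-point-corrected energy, and 0.2 kcal/mol is what eight of ten keep within; the barriers themselves move at least twice as far: 1.0 kcal/mol in the median against 0.1 kcal/mol; these numbers leave aside how near the harmonic treatment comes to the truth.

With 0.1 kcal/mol, the move of this pair's gap lies within the 0.2 kcal/mol that eight of ten keep; the 4-pyridyl member has the lower barrier in electronic energy and in the zero-point-corrected energy alike: the order holds.

How often such an estimate holds was counted on some computed cases of the class; for further cases it may hold less often.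

Outside that comparison, on the same geometries, the more reliable ωB97M-V/def2-TZVP gives electronic barriers of 26.0 kcal/mol for the bromo member and 24.2 kcal/mol for the 4-pyridyl member.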